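`C[Si](C)(C)C[C@H:6]1[CH2:7][CH2:5][C:3]1=O>>C[Si](C)(C)C[CH:6]=[C:3]=O.[CH2:7]=[CH2:5]`

`O=[C:3]1[CH2:5][CH2:7][C@H:6]1F>>O=[C:3]=[CH:6]F.[CH2:5]=[CH2:7]`

The pair shown is made of two reactions of a single class: each time, from left to right as drawn, a [2+2] cycloreversion of a cyclobutanone to a ketene and an alkene.

One swap on the left-hand structures: the (trimethylsilyl)methyl member carries a methylene arm ending in a trimethylsilyl group on C6, and the fluoro member carries a fluorine atom there. The left-hand side of each reaction is one molecule with a four-membered ring. Its ring atoms are C3, C5, C7 and C6, and C3 is the ketone carbon. The right-hand side is two molecules, a ketene and ethene. C6-C7 and C5-C3 break, and these two bonds share no atom, so the ring is gone. C6-C3 rises to a double bond, which makes C3 the central carbon of the ketene, doubly bonded to C6 and to oxygen. C7-C5 rises to a double bond, and that is the ethene. Now the group: on both sides of each reaction it sits directly on C6, an atom whose bonds change. In the (trimethylsilyl)methyl member the arm's methylene carbon is the attached atom, so silicon stands one atom removed from C6. In the fluoro member fluorine is bonded to C6 itself. On the left C6 is a drawn stereocentre in the ring; on the right it is the ketene's end carbon, with one hydrogen and the group. The ethene is the same molecule in both members.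

Neither kind of energy has structures of its own: structures and harmonic frequencies are those of B3LYP-D3(BJ)/def2-SVP; only the kind of energy changes; level and medium stay B3LYP-D3(BJ)/def2-SVP and the gas phase; lower means further towards the negative; at 1.0 kcal/mol or less apart, two reaction energies are too close to call; both reaction energies are defined alike: the difference between the separate, relaxed molecules of the two sides, with the left-hand side subtracted; free energy is meant at 298.15 K, with each molecule as an ideal gas at 1 atm; two product molecules have more free motion than the one reactant had, and only the free energy counts that gain of entropy.

In electronic energy the reaction energy of the (trimethylsilyl)methyl member is 32.3 kcal/mol and that of the fluoro member 43.5 kcal/mol: a difference of 11.2 kcal/mol, and the (trimethylsilyl)methyl member lies lower.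

In free energy, 15.2 kcal/mol is computed as the reaction energy of the (trimethylsilyl)methyl member, 27.6 kcal/mol as that of the fluoro member; the difference comes to 12.4 kcal/mol, and the lower value belongs to the (trimethylsilyl)methyl member.

The fluoro member's reaction energy less the (trimethylsilyl)methyl member's equals the energy of an exchange on paper, in which the fluoro member's reaction runs forwards and the (trimethylsilyl)methyl member's backwards.

On going from electronic energy to free energy the reaction energy of the (trimethylsilyl)methyl member shifts by -17.1 kcal/mol, the one of the fluoro member by -15.9 kcal/mol; the difference was +11.2 kcal/mol and becomes +12.4 kcal/mol: a change of 1.2 kcal/mol.

The count for this class covers 49 pairs built from 48 reactions: signs aside, the median is 16.2 kcal/mol for a reaction energy's shift and 0.4 kcal/mol for a difference's change, and 0.7 kcal/mol bounds the change in eight pairs out of ten; a lower member is named in electronic energy in 38 pairs; in free energy that member stays lower in 38, gives way in none, and the call is too close in none; this pair was itself counted for the class.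

For one more pair from the class, carry the difference in electronic energy over unchanged; eight times out of ten the difference in free energy lies within 0.7 kcal/mol of that; in 38 of the 38 ranked pairs the lower member stays the same; for a single reaction energy the median shift is 16.2 kcal/mol: at least twice a difference's 0.4 kcal/mol; agreement between the two settings is counted; the accuracy of the harmonic treatment is a separate matter.

This pair: a change of 1.2 kcal/mol in the difference, outside the 0.7 kcal/mol that covers eight pairs in ten; the (trimethylsilyl)methyl member stays the lower member, in electronic energy and in free energy.

How often such an estimate holds was counted on some computed cases of the class; for further cases it may hold less often.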